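How high is the barrier in this molecule? We turn to the drawing: `O(c1c[c:10]([c:8](-[n:2]2[c:7]3[n:3]c(C)cc(c3c[cH:1]2)-n2nc(cc2)-c2nccs2)[cH:5]c1)[CH3:4])C` The moving part is N2-C8. On one side of it we see a pyrrole ring fused to a pyridine ring, with N2 in the pyrrole ring and N3 in the pyridine ring. On the other side we see a benzene ring with a methoxy group opposite C8. The pyridine ring also carries a methyl group and a pyrazole ring, which is itself bonded to a thiazole ring. The motion is a biaryl-type turn through the plane. Around N2-C8, C1 bears a hydrogen, C7 belongs to a fused ring, C5 bears a hydrogen and C10 bears a methyl group. The neural network potential OrbMol v2 gave energies and structures.

The forecaster began with the five-membered ring, reasoning that its wide outer angles made the crowding milder than in a comparable biaryl. Even so, the forecaster judged that the methyl could not sit comfortably in plane against H1, and took the minimum to be clearly twisted, with only weak resistance from the conjugation between nitrogen and aryl ring. In the flat form, the forecaster pictured H4 of the methyl pressing against H1, a hydrogen-to-hydrogen contact that wider angles, a bend out of plane and a methyl rotation could relieve. On the other edge, the forecaster saw H5 facing the lone pair of N3, a mildly attractive contact, although the fused ring leaned N3 toward the aryl ring. The forecaster considered this the easier passage, as it kept the methyl away from that lone pair. Regained conjugation, the forecaster reasoned, offset part of the strain and left a moderate barrier.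

We take the geometry first. At the saddle point C7 faces C5 and C1 faces C10. At the transition state the twist of one ring against the other comes to 0°; it is about 70° at the start and about 70° at the end. At the transition state the dihedral angle C7-N2-C8-C10 comes to 180°. Where C7 passes C5, N3···H5 closes to 2.04 Å in the transition structure. On the edge where C1 faces C10, the closest contact at the saddle point is H1···H4 at 1.96 Å. The angle C7-N2-C8 reads 128° in the transition state, against 126° at the start and 126° at the end. Now we set the forecast beside the path. The guess of 58° for the twist at the start was about 12° too narrow. The potential stands in for ωB97M-V/def2-TZVPD. At the saddle point N2-C8 measures 1.44 Å; it is 1.43 Å at the start and 1.43 Å at the end. Barriers count from the first minimum, as gas-phase electronic energy, unless noted. On the board we write a climb of 10.6 kcal/mol in electronic energy to the saddle point and a free energy barrier of 12.4 kcal/mol at 298 K (low modes after Grimme). The path began from a single starting conformer. On the barrier in electronic energy the forecaster named 5.5 kcal/mol, which is 5.1 kcal/mol too low. End minus start comes to 0.0 kcal/mol in electronic energy, and the two count as level. In free energy at 298 K the end lies at -0.1 kcal/mol against the start. The passage with C7 facing C10 was not computed.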